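The bonds to be made and broken stand in the reaction as drawn for the 2-aminopropan-2-yl member, `CC(C)(N)[N:7]=[C:3]=O.C=[CH2:5]>>C=[CH:5][C:3](=O)[NH:7]C(C)(C)N`: C3-C5 forms, N7-H5 forms, C5-H5 breaks, and N7-C3 drops to a single bond. The same changes belong to all four members. C5 and H5 come from `C=[CH2:5]`, and C3 and N7 come from the other partner, here `CC(C)(N)[N:7]=[C:3]=O`. At the transition state of every member, the reacting atoms C3, C5, H5 and N7 form a ring of four atoms. How high is the barrier for each group on N7, and which other quantity changes from member to member along with it?

What varies is the group on N7, and in each member a carbon of that group is bonded directly to this reacting atom. In the 2-aminopropan-2-yl member that carbon bears two methyl groups and an amino group. In the isopropyl member, `CC(C)N=C=O`, it bears two methyl groups and a hydrogen. These two members make one pair. The other pair carries two heteroatoms on that carbon. In the dihydroxymethyl member, `O=C=NC(O)O`, these are the oxygens of two hydroxyl groups, beside a hydrogen. In the carbamimidoyl member, `[H]/N=C(/N)N=C=O`, the carbon has a double bond to one nitrogen and a single bond to a second.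

How high, then, do the saddle points lie? Barriers are counted from the complex of the two partners; unless something else is named they are given in electronic energy, in the gas phase, at ωB97M-V/def2-TZVP//B3LYP-D3(BJ)/def2-SVP. In the pair with two methyl groups, the barrier in electronic energy above the complex of the two partners at ωB97M-V/def2-TZVP//B3LYP-D3(BJ)/def2-SVP in the gas phase for the 2-aminopropan-2-yl member, 64.8 kcal/mol, and that for the isopropyl member, 63.8 kcal/mol, are about the same. In the pair with two heteroatoms, the barrier in electronic energy above the complex of the two partners at ωB97M-V/def2-TZVP//B3LYP-D3(BJ)/def2-SVP in the gas phase for the carbamimidoyl member, 60.9 kcal/mol, is lower than that for the dihydroxymethyl member, 63.1 kcal/mol.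

The two ends of the path come next. In rising order of the reaction energy in electronic energy between the minima at the two ends of the path at ωB97M-V/def2-TZVP//B3LYP-D3(BJ)/def2-SVP in the gas phase: the dihydroxymethyl member, -19.3 kcal/mol, and the carbamimidoyl member, -18.7 kcal/mol, about the same; the isopropyl member, -15.4 kcal/mol; the 2-aminopropan-2-yl member, -14.1 kcal/mol. Does the reaction energy go along with the barrier here? Among the four members, in every pair that differs in both, the lower barrier in electronic energy above the complex of the two partners at ωB97M-V/def2-TZVP//B3LYP-D3(BJ)/def2-SVP in the gas phase goes with the lower reaction energy between the minima at the two ends of the path; in one further pair the barrier differs though the reaction energy does not.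

The geometry at the saddle point is the next subject, beginning with the new carbon-carbon bond. In rising order of the length of C3-C5 at the transition state: the dihydroxymethyl member, 1.68 Å, and the carbamimidoyl member, 1.69 Å, about the same; the 2-aminopropan-2-yl member, 1.74 Å, and the isopropyl member, 1.75 Å, about the same. Does the C3-C5 distance at the transition state go along with the barrier? Among the four members, in every pair that differs in both, the lower barrier in electronic energy above the complex of the two partners at ωB97M-V/def2-TZVP//B3LYP-D3(BJ)/def2-SVP in the gas phase goes with the shorter C3-C5 distance at the transition state; in one further pair the barrier differs though that distance does not.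

The hydrogen in transit is the next atom to ask about. In rising order of the length of N7-H5 at the transition state: the 2-aminopropan-2-yl member, 1.50 Å, and the isopropyl member, 1.50 Å, about the same; the carbamimidoyl member, 1.56 Å, and the dihydroxymethyl member, 1.56 Å, about the same. Does the N7-H5 distance at the transition state go along with the barrier? Among the four members, in every pair that differs in both, the lower barrier in electronic energy above the complex of the two partners at ωB97M-V/def2-TZVP//B3LYP-D3(BJ)/def2-SVP in the gas phase goes with the longer N7-H5 distance at the transition state; in one further pair the barrier differs though that distance does not.

How far have the bonds changed at these saddle points? The bond orders are of Wiberg's kind, in the IAO basis, at B3LYP-D3(BJ)/def2-SVP. The transition state is central in all four members, and on average the three forming and breaking bonds stand at 47% of their change in bond order at the transition state of the 2-aminopropan-2-yl member.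

Which of the two new bonds has come further in each pair? In the pair with two methyl groups, C3-C5 is further along than N7-H5 at the transition state of the 2-aminopropan-2-yl member, and at the transition state of the isopropyl member, N7-H5 is less advanced than C3-C5. In the pair with two heteroatoms, C3-C5 is further along than N7-H5 at the transition state of the dihydroxymethyl member, and at the transition state of the carbamimidoyl member, C3-C5 is further along than N7-H5. For the breaking bond in that same pair, at the transition state of the dihydroxymethyl member, C3-C5 is further along than C5-H5, and at the transition state of the carbamimidoyl member, C3-C5 is further along than C5-H5.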